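`CO[C:7]1=[CH:8]C[CH:1]=[CH:2]1.N#C[CH:3]=[CH2:5]`

I start with the ring in which the bonds change. At the saddle point the reacting atoms C8, C7, C2, C1, C3 and C5 form a ring of six. The approach is exo.

Now the molecules. One partner is `CO[C:7]1=[CH:8]C[CH:1]=[CH:2]1`. The methoxy group stands on C7. The other partner is `N#C[CH:3]=[CH2:5]`, with the cyano group on C3. The product is `CO[C:7]1=[CH:2][C@@H:1]2C[C@H:8]1[CH2:5][C@H:3]2C#N`.

I read the changes off the drawings. C8-C5 forms. C1-C3 forms. That gives two new bonds. C7-C2 rises to a double bond. C8-C7 drops to a single bond. C2-C1 drops to a single bond. C5-C3 drops to a single bond. I commit to that bookkeeping and move on.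

What do I still need? How high is the barrier? How does that number look when other levels are applied to the same optimised structures?

A convention comes before any energy: energies are given in electronic energy at B3LYP-D3(BJ)/def2-SVP in the gas phase, unless something else is named, and a barrier is counted from the separated molecules. The geometries were found at that level too, and every other level is a single point on them.

The climb at the geometry's own level comes out as a barrier in electronic energy above the separated molecules at B3LYP-D3(BJ)/def2-SVP in the gas phase that comes to 7.9 kcal/mol. For the whole step I note a reaction energy in electronic energy between the separate, relaxed molecules of the two sides at B3LYP-D3(BJ)/def2-SVP in the gas phase that comes to -30.5 kcal/mol.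

Next I take the other names one by one. The next level in the calculation yields a barrier in electronic energy above the separated molecules at PBE0-D3(BJ)/def2-SVP//B3LYP-D3(BJ)/def2-SVP in the gas phase that comes to 5.4 kcal/mol. Against the starting value, going from B3LYP-D3(BJ)/def2-SVP to PBE0-D3(BJ)/def2-SVP//B3LYP-D3(BJ)/def2-SVP, in electronic energy in the gas phase, lowers the barrier, counted from the separated molecules, by 2.6 kcal/mol.

I keep that name and change its basis set. Here I find a barrier in electronic energy above the separated molecules at PBE0-D3(BJ)/def2-TZVP//B3LYP-D3(BJ)/def2-SVP in the gas phase that comes to 7.7 kcal/mol. For the difference, going from B3LYP-D3(BJ)/def2-SVP to PBE0-D3(BJ)/def2-TZVP//B3LYP-D3(BJ)/def2-SVP, in electronic energy in the gas phase, moves the barrier, counted from the separated molecules, by 0.2 kcal/mol, which counts as about the same.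

Now a new family of names. Its entry with the Pople-style basis set has a barrier in electronic energy above the separated molecules at ωB97X-D/6-311+G(d,p)//B3LYP-D3(BJ)/def2-SVP in the gas phase that comes to 13.4 kcal/mol. As for the shift, going from B3LYP-D3(BJ)/def2-SVP to ωB97X-D/6-311+G(d,p)//B3LYP-D3(BJ)/def2-SVP, in electronic energy in the gas phase, raises the barrier, counted from the separated molecules, by 5.5 kcal/mol.

The same name with the other basis set has a barrier in electronic energy above the separated molecules at ωB97X-D/def2-TZVP//B3LYP-D3(BJ)/def2-SVP in the gas phase that comes to 14.8 kcal/mol. In this case, going from B3LYP-D3(BJ)/def2-SVP to ωB97X-D/def2-TZVP//B3LYP-D3(BJ)/def2-SVP, in electronic energy in the gas phase, raises the barrier, counted from the separated molecules, by 6.9 kcal/mol.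

One level remains. The computed value is a barrier in electronic energy above the separated molecules at ωB97M-V/def2-TZVP//B3LYP-D3(BJ)/def2-SVP in the gas phase that comes to 13.9 kcal/mol. Set beside the geometry's own level, going from B3LYP-D3(BJ)/def2-SVP to ωB97M-V/def2-TZVP//B3LYP-D3(BJ)/def2-SVP, in electronic energy in the gas phase, raises the barrier, counted from the separated molecules, by 6.0 kcal/mol.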